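What the forecaster could see: the structures, the bonds that change, the level, the medium and what was being asked. What it could not see: any number from the calculation. These notes keep the two apart, reasoning from the structures to begin with and the computed values afterwards.

The step as drawn is `c1cc[n:1]cc1.C1C[CH:9]([Cl:6])C1>>c1cc[n+:1]([CH:9]2CCC2)cc1.[Cl-:6]`.

The step drawn here, read from left to right, is a Menshutkin-type alkylation of an azine at nitrogen by an alkyl halide.

Partner A is `c1cc[n:1]cc1`, which bears N1, and partner B is `[Cl:6][CH:9]1CCC1`, which bears Cl6 and C9.

Reading the drawing: N1 is the nitrogen of a six-membered ring, bonded to two ring carbons and uncharged on the left, with a formal plus charge on the right. C9 is a member of a four-membered ring, carries Cl6 and is bonded to two ring carbons. N1-C9 forms and C9-Cl6 breaks, so the two neutral partners end as a cation and a free chloride ion. The product keeps both rings, now joined through N1-C9.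

The forecast came in two parts, the barrier and the geometry. The forecaster pictured the nitrogen coming in at C9 on the side opposite the chloride and displacing it in one motion. The forecaster reasoned that a secondary carbon like C9 should be harder to approach than a primary one. It expected the four-membered ring to resist the flattening of C9 toward a trigonal arrangement. The forecaster judged chloride a fair leaving group and partner A a moderate nucleophile. The forecaster concluded that both features of C9 should raise the barrier above that of a simple primary chloride.

On the geometry, the forecaster argued that charge developing from neutral partners would move the transition state past the midpoint of the bond breaking. It thought that the medium and the ring carbon would pull it back toward the centre. It expected C9-Cl6 to be stretched well beyond its normal length and N1-C9 to be still long. The forecaster concluded that the transition state would be central.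

Now the calculation.

The level is ωB97M-V/def2-TZVP//B3LYP-D3(BJ)/ma-def2-SVP (with p functions on hydrogen) in a conductor-like polarizable continuum model of acetonitrile and the energies are given in electronic energy, unless something else is named; a barrier is counted from the complex of the two partners; the geometries were optimised in that medium too.

The saddle point comes with a single imaginary frequency of 384i cm-1.

How high is the climb to it?

On the geometries optimised at B3LYP-D3(BJ)/ma-def2-SVP (with p functions on hydrogen), the saddle point's and those of the minima on both sides, the barrier in electronic energy above the complex of the two partners in a conductor-like polarizable continuum model of acetonitrile comes to 19.2 kcal/mol at B3LYP-D3(BJ)/ma-def2-SVP (with p functions on hydrogen), 27.4 kcal/mol at M06-2X/def2-TZVP, 26.3 kcal/mol at PBE0-D3(BJ)/def2-TZVP, 27.1 kcal/mol at ωB97X-D/def2-TZVP and 26.5 kcal/mol at ωB97M-V/def2-TZVP.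

The blind forecast of 30.0 kcal/mol for the barrier in electronic energy above the complex of the two partners at ωB97M-V/def2-TZVP//B3LYP-D3(BJ)/ma-def2-SVP (with p functions on hydrogen) in a conductor-like polarizable continuum model of acetonitrile was 3.5 kcal/mol too high.

Across the whole step the calculation gives a reaction energy in electronic energy between the minima at the two ends of the path at ωB97M-V/def2-TZVP//B3LYP-D3(BJ)/ma-def2-SVP (with p functions on hydrogen) in a conductor-like polarizable continuum model of acetonitrile that comes to -16.1 kcal/mol.

What does each partner pay to reach the saddle point?

The electronic distortion energy of partner A at B3LYP-D3(BJ)/ma-def2-SVP (with p functions on hydrogen) in a conductor-like polarizable continuum model of acetonitrile, 0.1 kcal/mol, is smaller than that of partner B, 24.3 kcal/mol.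

Set against that stands an electronic interaction energy of -7.7 kcal/mol between the two distorted partners at the transition state at B3LYP-D3(BJ)/ma-def2-SVP (with p functions on hydrogen) in a conductor-like polarizable continuum model of acetonitrile.

For the frontier orbitals, the gap from the HOMO of partner A to the LUMO of partner B at B3LYP-D3(BJ)/ma-def2-SVP (with p functions on hydrogen), 7.5 eV, is larger than the gap from the HOMO of partner B to the LUMO of partner A at B3LYP-D3(BJ)/ma-def2-SVP (with p functions on hydrogen), 6.9 eV.

Next, the geometry, bond by bond. For the breaking bond, the optimised structures have C9-Cl6 measuring 1.83 Å at the reactant end of the path and C9-Cl6 measuring 2.46 Å at the transition state.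

The forecast of 2.40 Å for C9-Cl6 was 0.06 Å too short, which counts as a hit.

For the new bond, the optimised structures show N1-C9 measuring 1.48 Å at the product end of the path and N1-C9 measuring 2.35 Å at the transition state.

The forecast of 2.10 Å for N1-C9 was 0.25 Å too short.

Where does the charge go?

By bond order is meant the Wiberg bond order in the IAO basis, by charge the IAO charge, at B3LYP-D3(BJ)/ma-def2-SVP (with p functions on hydrogen).

On the chlorine, the path runs from a charge of -0.20 e on Cl6 at the reactant end of the path to a charge of -0.70 e on Cl6 at the transition state.

Partner A has given up 0.18 e of charge at the transition state, and partner B has taken up 0.18 e of charge at the transition state.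

What remains is the look of the transition state: how far have the two bonds come? The calculation assigns an N1-C9 bond order of 0.23 at the transition state and a C9-Cl6 bond order of 0.39.

N1-C9 has made 24% of its change in bond order, and C9-Cl6 has made 58% of its change in bond order.

The two forming and breaking bonds have made 41% of their change in bond order on average.

The blind forecast that the transition state would be central holds: this is a central transition state.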